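`CCC[C:8]#[N+:10][CH-:4][C:1]1=[C:5]([CH3:6])CCC1>>CCC/[CH:8]=[N:10]/[CH:4]=[C:1]1/CCC[C:5]1=[CH2:6]`

`N#CC[C:8]#[N+:10][CH-:4][C:1]1=[C:5]([CH3:6])CCC1>>N#CC/[CH:8]=[N:10]/[CH:4]=[C:1]1/CCC[C:5]1=[CH2:6]`

Read from left to right, both reactions drawn here are of one class: each is a [1,6] shift of hydrogen from a methyl group, cis to the dipole on the far carbon of the vinyl group, to the nitrile carbon of a C-vinyl nitrile ylide, giving a 2-azatriene.

The propyl member and the cyanomethyl member share the same five-membered carbon ring, and both products keep it. Its two alkene carbons are C1 and C5, joined by a double bond. C5 carries the methyl carbon C6, which holds the migrating hydrogen H6. C1 carries C4, a carbon with a formal negative charge and one hydrogen of its own. C4 is joined to N10, which bears a formal positive charge and a triple bond to C8. The same changes are drawn in both reactions: H6-C8 forms and H6-C6 breaks. C6-C5 rises to a double bond, C1-C4 rises to a double bond, and C5-C1 drops to a single bond. C8 now carries the former H6 and a double bond to N10. The one group that is changed stands directly on C8, the atom that receives H6: the propyl member has a straight three-carbon chain there, and the cyanomethyl member has a methylene carrying a cyano group. Each product is an azatriene with an exocyclic methylene at C5, an exocyclic alkene from C1 to C4, and its member's group still on C8, now an imine carbon bearing one hydrogen.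

Either member's barrier starts from the reactant at its lowest located minimum; which barrier is the lower is said only for gaps over 1.0 kcal/mol; every barrier below is an electronic energy in the gas phase; the geometries come from B3LYP-D3(BJ)/def2-SVP for both levels. At B3LYP-D3(BJ)/def2-SVP the barrier is 14.1 kcal/mol for the propyl member and 17.0 kcal/mol for the cyanomethyl member; the gap is 2.9 kcal/mol, and the lower barrier is the propyl member's. The barriers at B3LYP-D3(BJ)/def2-TZVP are 15.8 kcal/mol for the propyl member and 18.6 kcal/mol for the cyanomethyl member; the gap is 2.8 kcal/mol, and the lower barrier is the propyl member's. Going from B3LYP-D3(BJ)/def2-SVP to B3LYP-D3(BJ)/def2-TZVP, the barrier of the propyl member moves by +1.7 kcal/mol, that of the cyanomethyl member by +1.6 kcal/mol; the gap between the two, counted as the cyanomethyl member's barrier less the propyl member's, changes from +2.9 kcal/mol to +2.8 kcal/mol, by 0.1 kcal/mol. Taking the counted pairs of the class together, 162 pairs of 148 reactions, the same change of level moves a barrier by 1.3 kcal/mol in the median and a pair's gap by 0.3 kcal/mol, sizes without sign; eight of ten gaps move by 0.6 kcal/mol or less; of the 55 pairs with a called gap at B3LYP-D3(BJ)/def2-SVP the order is the same at B3LYP-D3(BJ)/def2-TZVP for 46, the other way round for none and too close to call for 9; this pair is among those counted. When a further pair of the class is taken up, the gap at B3LYP-D3(BJ)/def2-TZVP is usually found within 0.6 kcal/mol of the gap at B3LYP-D3(BJ)/def2-SVP; the barriers themselves move at least twice as far: 1.3 kcal/mol in the median against 0.3 kcal/mol; these numbers are on the change of level alone, not on how true either level is. Here the gap moves by 0.1 kcal/mol, which is within the allowance of 0.6 kcal/mol; the order of the two holds, with the propyl member the lower at B3LYP-D3(BJ)/def2-SVP as at B3LYP-D3(BJ)/def2-TZVP.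

How often such an estimate holds was counted on some computed cases of the class; for further cases it may hold less often.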